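`CC[N+:5](=[CH2:1])[O-:9].FC(F)[C:2]#[CH:4]`

Both reactions start from the same molecule, `C=[N+]([O-])CC`, and both bring it together with a terminal alkyne that has a hydrogen on C4 and one group on C2. With the difluoromethyl group on C2, the step is `CC[N+:5](=[CH2:1])[O-:9].FC(F)[C:2]#[CH:4]>>CC[N:5]1[CH2:1][CH:4]=[C:2](C(F)F)[O:9]1`. The other reaction carries the 4-chlorophenyl group on that same carbon, in `C#Cc1ccc(Cl)cc1`, and the two differ in that group and in nothing else.

Reading the drawing as a bench chemist does, C1-C4 forms and O9-C2 forms in the same step, C1-N5 drops to a single bond, and C2-C4 drops from a triple to a double bond. The product ring has five atoms: N5, C1, C4, C2 and O9. The group being swapped stands directly on C2, a reacting atom that gains a bond to oxygen.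

That leaves some plain questions. How high is the step with each group? What happens at O9-C2, the bond closing on the carbon that carries the group? How evenly do the two new bonds come in, what charge sits on C2, and where does each reaction end?

For the energies, unless something else is named, an energy here is an electronic energy at ωB97M-V/def2-TZVP on geometries from B3LYP-D3(BJ)/def2-SVP in the gas phase and a barrier is counted from the separated molecules. In the calculation, going from the difluoromethyl member to the 4-chlorophenyl member raises the barrier in electronic energy above the separated molecules at ωB97M-V/def2-TZVP//B3LYP-D3(BJ)/def2-SVP in the gas phase by 3.9 kcal/mol, from 8.7 kcal/mol to 12.6 kcal/mol.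

Now the transition states themselves. For the bond changes and charges, the bond orders are of Wiberg's kind, in the IAO basis and the charges are IAO charges, at B3LYP-D3(BJ)/def2-SVP. The transition state is early in both members.

The bond to ask about now is O9-C2. How does it stand against C1-C4 in the aryl case? At the transition state of the 4-chlorophenyl member, C1-C4 is further along than O9-C2. And how evenly do the two bonds change in each member? The synchronicity at the transition state of the 4-chlorophenyl member, 0.75, is smaller than that at the transition state of the difluoromethyl member, 0.88.

On several other points, the two members are about the same in the mean share of their change in bond order that the two forming bonds have made, the charge on C1, the charge on O9 and the charge on C4, all at the transition state. The atom carrying the swapped group is a different matter, and here the calculation puts the two side by side: the charge on C2 at the transition state of the difluoromethyl member, -0.02 e, is more negative than that at the transition state of the 4-chlorophenyl member, 0.01 e.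

Where does each reaction end once the ring is closed? The reaction energy in electronic energy between the separate, relaxed molecules of the two sides at ωB97M-V/def2-TZVP//B3LYP-D3(BJ)/def2-SVP in the gas phase for the difluoromethyl member, -53.5 kcal/mol, is lower than that for the 4-chlorophenyl member, -50.8 kcal/mol.

A second pair of barriers comes from the method used for the geometries: the barrier in electronic energy above the separated molecules at B3LYP-D3(BJ)/def2-SVP in the gas phase for the 4-chlorophenyl member, 6.8 kcal/mol, is higher than that for the difluoromethyl member, 3.1 kcal/mol.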